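Three bonds are at stake in `c1coc(C[C:8]#[CH:9])n1.C[S:7][OH:2]>>C[S@:7](/[CH:9]=[CH:8]/Cc1ncco1)=[O:2]`: C8-H2 and C9-S7 form, and O2-H2 breaks. As drawn, from left to right, this step is a syn addition of a sulfenic acid to an alkyne over five centres, giving the vinyl sulfoxide. Read off the drawing, H2 passes from O2 to the inner alkyne carbon C8, and S7 takes the terminal carbon C9. O2 stays on S7, and the five-membered ring and its methylene link are untouched.

A sceptic asks what one figure for this step can mean. How high is the barrier, in which kind of energy, and counted from which starting point? Each of these has to be fixed before a figure says anything. The terms to begin with: the setting, unless another is named: electronic energy, ωB97M-V/def2-TZVP//B3LYP-D3(BJ)/def2-SVP, the gas phase, with a barrier measured from the separated molecules. On those terms the saddle point carries a 14.8 kcal/mol barrier above the separated molecules, in electronic energy at ωB97M-V/def2-TZVP//B3LYP-D3(BJ)/def2-SVP in the gas phase.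

Is a bare electronic energy enough? Molecules keep vibrating even at rest, and counting that motion gives a 13.8 kcal/mol barrier above the separated molecules, in electronic energy with zero-point energy at ωB97M-V/def2-TZVP//B3LYP-D3(BJ)/def2-SVP in the gas phase. The enthalpy of activation is the heat content of the transition state minus that of the reactants, with the thermal motion and the pressure-volume term included. For this step the calculation has a 13.1 kcal/mol barrier above the separated molecules, in enthalpy at ωB97M-V/def2-TZVP//B3LYP-D3(BJ)/def2-SVP in the gas phase.

What remains is free energy. Its harmonic form brings a 26.1 kcal/mol barrier above the separated molecules, in free energy (harmonic, 1 atm) at ωB97M-V/def2-TZVP//B3LYP-D3(BJ)/def2-SVP in the gas phase. How are the low modes handled? Treated after Grimme, they give a 26.9 kcal/mol barrier above the separated molecules, in free energy (low modes after Grimme, 1 atm) at ωB97M-V/def2-TZVP//B3LYP-D3(BJ)/def2-SVP in the gas phase. Which standard state applies? Those two forms, taken at the other standard state, stand at a 24.2 kcal/mol barrier above the separated molecules, in free energy (harmonic, 1 M) at ωB97M-V/def2-TZVP//B3LYP-D3(BJ)/def2-SVP in the gas phase and a 25.0 kcal/mol barrier above the separated molecules, in free energy (low modes after Grimme, 1 M) at ωB97M-V/def2-TZVP//B3LYP-D3(BJ)/def2-SVP in the gas phase.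

One question is still open: from where is all this counted? A second starting point gives the step a 23.6 kcal/mol barrier above the complex of the two partners, in electronic energy at ωB97M-V/def2-TZVP//B3LYP-D3(BJ)/def2-SVP in the gas phase. The low-mode free energy from the same point comes to a 22.9 kcal/mol barrier above the complex of the two partners, in free energy (low modes after Grimme, 1 atm) at ωB97M-V/def2-TZVP//B3LYP-D3(BJ)/def2-SVP in the gas phase. How far apart do the two zeros lie? Counted from the complex of the two partners the barrier in electronic energy at B3LYP-D3(BJ)/def2-SVP in the gas phase is 12.6 kcal/mol higher than counted from the separated molecules. The depth of the complex is no sharp number here: in a double-zeta basis close partners borrow each other's basis functions, and that lowers both the complex and the transition state by a few kcal/mol against the separated molecules.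

The path ends at `C[S@@](=O)/C=C/Cc1ncco1`. The step delivers a -22.8 kcal/mol reaction energy between the minima at the two ends of the path, in electronic energy at ωB97M-V/def2-TZVP//B3LYP-D3(BJ)/def2-SVP in the gas phase. A second count gives a -14.0 kcal/mol reaction energy between the minima at the two ends of the path, in electronic energy at B3LYP-D3(BJ)/def2-SVP in the gas phase.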